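Bonds to make and break, by atom label, in `C[c:1]1[n:7][n:4][cH:9][n:10][n:8]1.CC/[CH:6]=[CH:3]/[N+](=O)[O-]>>CC[C@H:6]1[C@@:1]2(C)[N:7]=[N:4][C@H:9]([N:10]=[N:8]2)[C@@H:3]1[N+](=O)[O-]`: C1-C6 and C9-C3 form, and no bond breaks outright. The step drawn here, read from left to right, is a Diels-Alder reaction of an azine with an alkene. On the left stands a methyl tetrazine, a six-membered ring of four nitrogens and two carbons, running C1, N7, N4, C9, N10, N8 and back to C1. Beside it lies a nitroalkene, a chain of four carbons with its double bond between C6 and C3. C1 carries the methyl group and C9 a hydrogen. C6 carries an ethyl group and a hydrogen, and C3 carries the nitro group and a hydrogen; the ethyl and nitro groups stand trans across the double bond. On the right is one bicyclic molecule with C1 and C9 as its bridgeheads, linked by three two-atom bridges: N7-N4, N8-N10 and C6-C3. C6-C3 drops to a single bond. N7-N4 rises to a double bond, and N8-N10 rises to a double bond. C1-N7, C1-N8, C9-N4 and C9-N10 each drop to a single bond. C1, C9, C6 and C3 are all drawn as stereocentres in the product. By reaction energy is meant the difference between the separate, relaxed molecules of the two sides; all energies are electronic energies in the gas phase; one set of geometries, optimised at B3LYP-D3(BJ)/def2-SVP, serves both levels. From B3LYP/def2-SVP to B3LYP-D3(BJ)/def2-SVP this step's reaction energy goes from -7.0 kcal/mol to -18.2 kcal/mol: a shift of -11.2 kcal/mol. Over 586 counted steps of this class, the median shift is -10.4 kcal/mol and eight of ten fall between -12.3 kcal/mol and -8.6 kcal/mol; this step is among those counted and lies inside that span. With a further step of this class in hand, the class's rule gives its reaction energy at B3LYP-D3(BJ)/def2-SVP as the one at B3LYP/def2-SVP less 10.4 kcal/mol, with a margin of 1.9 kcal/mol (how far the span above reaches from its median); the margin is on the shift between the two levels alone, not on how accurate either level is. For this step the rule yields -7.0 kcal/mol less 10.4 kcal/mol, that is -17.4 kcal/mol, where B3LYP-D3(BJ)/def2-SVP gives -18.2 kcal/mol; 0.8 kcal/mol apart, inside the margin.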